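Read the partners from their substituents. In `CC[C:4](=[N+:1]=[N-:8])C(=O)OC` the diazo carbon C4 carries an ethyl group and a methyl ester, and N8 is the terminal nitrogen. In `[CH:3]#[C:9]CC(=O)OC` the terminal alkyne carbon C3 holds a hydrogen, while the internal carbon C9 holds a methylene group joined to a second methyl ester. The step as drawn is `CC[C:4](C(=O)OC)=[N+:1]=[N-:8].COC(=O)C[C:9]#[CH:3]>>CC[C@@:4]1(C(=O)OC)[N:1]=[N:8][CH:3]=[C:9]1CC(=O)OC`. The step drawn here, read from left to right, is a 1,3-dipolar cycloaddition of a diazo compound to an alkyne. Two bonds form, C4-C9 and N8-C3. C4-N1 drops to a single bond, and C9-C3 drops to a double bond. The product `CC[C@@:4]1(C(=O)OC)[N:1]=[N:8][CH:3]=[C:9]1CC(=O)OC` has a five-membered ring, and C4 in it still bears both the ethyl group and the ester.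

From the structures one would expect the ester on C4 to stabilise the diazo compound and to lower its frontier orbitals. The forecaster reasoned that the alkyne would be essentially unactivated because it would carry only a methylene-linked ester. The forecaster judged the electronic match to be mediocre. Joining the substituted diazo carbon to the substituted alkyne carbon should add to the cost of reaching the transition state. The forecaster concluded that the barrier would be somewhat above that of an activated alkyne. The forecaster expected a negative reaction energy because two new bonds would replace one alkyne pi bond and the weak pi system of the diazo group. The forecaster reasoned that the quaternary centre and the lost ester conjugation would remove some of the gain.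

How high is the climb in the calculation? Unless something else is named, barriers are counted from the separated molecules and given in electronic energy, in the gas phase, at ωB97M-V/def2-TZVP//B3LYP-D3(BJ)/def2-SVP. The calculation gives a 14.9 kcal/mol barrier in electronic energy above the separated molecules at ωB97M-V/def2-TZVP//B3LYP-D3(BJ)/def2-SVP in the gas phase. On that height, the blind forecast of 24.0 kcal/mol for the barrier in electronic energy above the separated molecules at ωB97M-V/def2-TZVP//B3LYP-D3(BJ)/def2-SVP in the gas phase turned out 9.1 kcal/mol too high.

The same geometries can be taken through other levels. On the geometries optimised at B3LYP-D3(BJ)/def2-SVP, the saddle point's and those of the minima on both sides, the barrier in electronic energy above the separated molecules in the gas phase comes to 9.6 kcal/mol at B3LYP-D3(BJ)/def2-SVP, 14.9 kcal/mol at B3LYP-D3(BJ)/def2-TZVP, 9.6 kcal/mol at PBE0-D3(BJ)/def2-SVP, 18.4 kcal/mol at ωB97X-D/def2-TZVP and 14.9 kcal/mol at ωB97M-V/def2-TZVP. Each of these can then be set against the level of the geometries themselves. With the functional kept, in electronic energy in the gas phase, the change from B3LYP-D3(BJ)/def2-SVP to B3LYP-D3(BJ)/def2-TZVP//B3LYP-D3(BJ)/def2-SVP raises the barrier, counted from the separated molecules, by 5.3 kcal/mol. With the basis set kept and the functional changed, in electronic energy in the gas phase, the change from B3LYP-D3(BJ)/def2-SVP to PBE0-D3(BJ)/def2-SVP//B3LYP-D3(BJ)/def2-SVP moves the barrier, counted from the separated molecules, by 0.0 kcal/mol: the two values count as about the same. With both changed, in electronic energy in the gas phase, the change from B3LYP-D3(BJ)/def2-SVP to ωB97X-D/def2-TZVP//B3LYP-D3(BJ)/def2-SVP raises the barrier, counted from the separated molecules, by 8.8 kcal/mol.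

The continuum media come last. For one solvent, going from the gas phase to a conductor-like polarizable continuum model of toluene at B3LYP-D3(BJ)/def2-SVP, in electronic energy, raises the barrier, counted from the separated molecules, by 2.0 kcal/mol, and going from the gas phase to the SMD (solvation model based on density) continuum model of toluene at B3LYP-D3(BJ)/def2-SVP, in electronic energy, raises the barrier, counted from the separated molecules, by 2.2 kcal/mol. For the other, going from the gas phase to a conductor-like polarizable continuum model of acetonitrile at B3LYP-D3(BJ)/def2-SVP, in electronic energy, raises the barrier, counted from the separated molecules, by 3.6 kcal/mol, and going from the gas phase to the SMD (solvation model based on density) continuum model of acetonitrile at B3LYP-D3(BJ)/def2-SVP, in electronic energy, raises the barrier, counted from the separated molecules, by 3.1 kcal/mol.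

The step ends in the ring. The path has a reaction energy of -39.5 kcal/mol in electronic energy between the minima at the two ends of the path at B3LYP-D3(BJ)/def2-SVP in the gas phase. It also has a reaction energy of -43.8 kcal/mol in electronic energy between the minima at the two ends of the path at ωB97M-V/def2-TZVP//B3LYP-D3(BJ)/def2-SVP in the gas phase. The separated partners give a reaction energy of -52.2 kcal/mol in electronic energy between the separate, relaxed molecules of the two sides at ωB97M-V/def2-TZVP//B3LYP-D3(BJ)/def2-SVP in the gas phase. The blind forecast of -36.0 kcal/mol for the reaction energy in electronic energy between the separate, relaxed molecules of the two sides at ωB97M-V/def2-TZVP//B3LYP-D3(BJ)/def2-SVP in the gas phase turned out 16.2 kcal/mol too high.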